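Notes to self on the cycloaddition `Br[C:9]([CH:1]=[CH2:7])=[CH2:4].N#C/[CH:6]=[CH:3]/Cl>>N#C[C@H:6]1[CH2:7][CH:1]=[C:9](Br)[CH2:4][C@@H:3]1Cl`. Start with what the drawings show. The diene `Br[C:9]([CH:1]=[CH2:7])=[CH2:4]` carries bromine on C9, an inner carbon; its neighbour C1 bears only hydrogen, and both ends, C7 and C4, are plain methylene carbons. The partner `N#C/[CH:6]=[CH:3]/Cl` has the cyano group on C6 and chlorine on C3, on opposite sides of the double bond as drawn. The product `N#C[C@H:6]1[CH2:7][CH:1]=[C:9](Br)[CH2:4][C@@H:3]1Cl` is a six-membered carbocycle with bromine still on C9 and with the cyano group and chlorine on neighbouring ring carbons.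

Now the bonds. C7-C6 forms and C4-C3 forms, and these are the two new bonds. C1-C9 rises to a double bond. C7-C1 drops to a single bond, C9-C4 drops to a single bond, and C6-C3 drops to a single bond. At the saddle point the reacting atoms form a ring of six atoms, and the approach is exo.

The saddle point and the minima on both sides were optimised at B3LYP-D3(BJ)/def2-SVP; the other levels are single points on those structures. What I want to keep for later: how high is the barrier at the geometry's own level? What does each of the other levels give for it? How many kcal/mol separate each of them from the geometry's own level, and in which direction?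

Convention for everything below: the level is B3LYP-D3(BJ)/def2-SVP in the gas phase and the energies are given in electronic energy, unless something else is named; a barrier is counted from the separated molecules.

Barriers, going through the levels by name: the barrier in electronic energy above the separated molecules in the gas phase, always with the saddle point and the minima on both sides as optimised at B3LYP-D3(BJ)/def2-SVP, comes to 13.8 kcal/mol at B3LYP-D3(BJ)/def2-SVP, 13.3 kcal/mol at B3LYP-D3(BJ)/6-31G(d) and 16.5 kcal/mol at M06-2X/6-31G(d).

Reaction energies next. For the geometry's own level the calculation gives a reaction energy of -48.5 kcal/mol in electronic energy between the separate, relaxed molecules of the two sides at B3LYP-D3(BJ)/def2-SVP in the gas phase. With the second basis set I have a reaction energy of -48.7 kcal/mol in electronic energy between the separate, relaxed molecules of the two sides at B3LYP-D3(BJ)/6-31G(d)//B3LYP-D3(BJ)/def2-SVP in the gas phase. The third level comes with a reaction energy of -54.2 kcal/mol in electronic energy between the separate, relaxed molecules of the two sides at M06-2X/6-31G(d)//B3LYP-D3(BJ)/def2-SVP in the gas phase.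

Now the shifts in the barrier, same order of levels. Set against B3LYP-D3(BJ)/def2-SVP, B3LYP-D3(BJ)/6-31G(d)//B3LYP-D3(BJ)/def2-SVP moves the barrier, counted from the separated molecules, by 0.4 kcal/mol, which counts as about the same, both in electronic energy in the gas phase. Set against B3LYP-D3(BJ)/def2-SVP, M06-2X/6-31G(d)//B3LYP-D3(BJ)/def2-SVP raises the barrier, counted from the separated molecules, by 2.7 kcal/mol, both in electronic energy in the gas phase.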